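`O=[CH:3][c:5]1ncc[o:1]1>>O=[c:3]1[o:1]ccn[cH:5]1` and `[H]/N=C(/N)[CH2:4]/[C:10]([OH:6])=[CH:2]/C>>[H]/N=C(/N)[CH2:4][CH:2](C)/[C-:10]=[O+:6]/[H]`.

Which of the two has the higher barrier, the oxazole aldehyde that takes one carbon into its ring while a hydrogen moves from carbon to carbon, or the open-chain enol whose methylene carbon moves from one end of the double bond to the other, and is the answer the same in electronic energy and in free energy?

The first reaction starts from `O=[CH:3][c:5]1ncc[o:1]1`. The molecule is an oxazole, a ring of five atoms with one oxygen and one nitrogen, and it carries an aldehyde group. The ring carbon C5 stands between the nitrogen and the ring oxygen O1. The aldehyde carbon C3 is attached to C5 from outside the ring, and it bears the carbonyl oxygen and the hydrogen H3. The two other ring carbons bear one hydrogen each and keep all their partners.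

Four bonds change in this molecule. C5-H3 forms and C3-O1 forms. C3-H3 breaks and C5-O1 breaks. H3 leaves the aldehyde carbon and arrives at the ring carbon next to it, while O1 goes the opposite way, from C5 to C3. The two carbons stay joined throughout. At the saddle point the reacting atoms C3, H3, C5 and O1 form a ring of four atoms.

The outcome is `O=[c:3]1[o:1]ccn[cH:5]1`. C3 is now a member of the ring, placed between O1 and C5. The ring counts six atoms, and the aldehyde group is gone. In its place stands a carbonyl carbon bound to the ring oxygen, an ester group closed into the ring. C5 now bears the former H3 and is still bonded to the nitrogen.

The second reaction starts from `[H]/N=C(/N)[CH2:4]/[C:10]([OH:6])=[CH:2]/C`. The molecule is an open chain. At one end sits an amidine group, a carbon with an imine nitrogen and an amino nitrogen. That carbon is bonded to the methylene carbon C4, and C4 is bonded to C10. C10 bears the hydroxyl oxygen O6 and is doubly bonded to C2, which makes the unit an enol. C2 bears one hydrogen and a methyl group.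

Here one bond forms and one breaks. C4-C2 forms and C4-C10 breaks. The methylene carbon, with the amidine group still attached, passes from one enol carbon to the other. C10-O6 rises to a double bond, and C10-C2 drops to a single bond. Three of the four named atoms, C4, C10 and C2, form a ring at the saddle point, and O6 lies outside it.

The outcome is `[H]/N=C(/N)[CH2:4][CH:2](C)/[C-:10]=[O+:6]/[H]`. C2 now has four single bonds: to C4, to the methyl group, to its hydrogen and to C10. C10 has two partners left, C2 and O6, and is drawn with a negative formal charge. O6 keeps its hydrogen and is drawn with a positive one. Every hydrogen of the chain sits where it sat at the start.

The two drawings are alike in several respects. Each shows one molecule turning into an isomer of itself, and in each something moves between two carbons that are bonded to each other. They also differ in much. One molecule is a ring and the other a chain. In the oxazole aldehyde two atoms trade places across the carbon pair, a hydrogen and an oxygen; in the enol a single carbon substituent moves. One product is drawn uncharged, the other with two formal charges. Read off the two lists of changing bonds, one or more of the bonds that form or break in the first reaction end at a hydrogen atom, in the second reaction none does; both start from one molecule and end as one.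

All barriers here stand at ωB97M-V/def2-TZVP on geometries from B3LYP-D3(BJ)/def2-SVP in the gas phase; each barrier is counted from the minimum at the reactant end of the path. A frequency calculation at B3LYP-D3(BJ)/def2-SVP gives the zero-point and thermal terms; the temperature is 298.15 K.

The barrier of the first reaction, kind by kind, in kcal/mol: 77.7 (electronic energy), 72.6 (with zero-point energy), 73.3 (enthalpy), 71.6 (free energy, harmonic, 1 atm), 71.8 (free energy, low modes after Grimme, 1 M).

For the second reaction, in kcal/mol: 76.6 in electronic energy, 74.8 with zero-point energy, 74.7 as an enthalpy, 75.1 as a free energy (harmonic, 1 atm), 75.1 as a free energy (low modes after Grimme, 1 M).

Moving the standard state from 1 atm to 1 M leaves both free-energy barriers as they are: in each reaction one species goes in and one saddle point comes out. What is left of the last step once the standard state is set aside, +0.2 in the first reaction and 0.0 kcal/mol in the second, is the low modes' treatment after Grimme.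

With a moving hydrogen in the oxazole aldehyde and a moving methylene carbon in the enol, zero-point energy shifts the first reaction's barrier by -5.1 and the second reaction's by -1.8 kcal/mol; 3.3 kcal/mol lies between the two steps, and the lower one is the first reaction's.

Counting bonds to hydrogen off the drawings finds three in the oxazole aldehyde and ten in the enol, and the first reaction has three modes above 2,500 cm-1 in the reactant and two at the saddle point; the second has ten and ten; in both the first count equals the number of bonds to hydrogen atoms.

Among the three in the oxazole aldehyde is C3-H3, the one that breaks; computed, the modes above 2,500 cm-1 move the first reaction's barrier by -4.8 and the second's by +0.2 kcal/mol: the first reaction's part is the lower by 5.0 kcal/mol; all other modes together move the first's by -0.3 and the second's by -2.0 kcal/mol.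

Set side by side, hydrogen shift and carbon shift, the zero-point step is the lower where a hydrogen is among the atoms whose bonds form or break, as in 79 of 100 pairs of this kind.

The modes above 2,500 cm-1 are the stretches of the bonds to hydrogen; in the first reaction the hydrogen whose bond breaks has no such stretch at the saddle point, and that stretch's zero-point energy comes off the barrier.

Placed among other rearrangements of its own type, -5.1 kcal/mol is the first reaction's zero-point step; the 830 reactions from one molecule, where a hydrogen goes from carbon to carbon, have a median of -3.7, with the first tenth at -5.2 and the last at -2.7 kcal/mol: it lies between the two tenths.

Likewise for the carbon shift of the enol, the second reaction's zero-point step, -1.8 kcal/mol, lies between the first and the last tenth of the 665 reactions from one molecule with no hydrogen among the atoms whose bonds form or break, whose changing bonds close a ring of three: median -1.8, first and last tenth -2.6 and -1.0 kcal/mol.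

Back to the opening question on oxazole aldehyde and enol: the first reaction's barrier is the higher by 1.1 kcal/mol in electronic energy and the lower by 3.3 kcal/mol in free energy (low modes after Grimme, 1 M): the two have changed places.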